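`[CH:4]#[N+:9][NH-:7].N#CC1=CC(=O)[CH:2]=[CH:6]C1=O`

All four paths start from the same two molecules: the three-atom piece `[CH:4]#[N+:9][NH-:7]`, with C4 at one end, N9 in the middle and N7 at the other end, and the six-membered ring `N#CC1=CC(=O)C=CC1=O`, which holds two carbonyl groups, a cyano group and two carbon-carbon double bonds. On every path two bonds form, one from C4 and one from N7, each to a carbon of the same ring double bond, and a new five-membered ring closes onto the old one. What differs is which double bond reacts and which end of the three-atom piece goes to which ring carbon.

Path 1 is `[CH:4]#[N+:9][NH-:7].N#C[C:5]1=[CH:8]C(=O)C=CC1=O>>N#C[C@:5]12C(=O)C=CC(=O)[C@H:8]1[NH:7][N:9]=[CH:4]2`. C4-C5 and N7-C8 form, and C5 is the ring carbon that carries the cyano group. C5-C8 drops to a single bond, and C4-N9 drops from a triple to a double bond. Path 3 goes to the other double bond, C2-C6, which carries only hydrogens: C4-C2 and N7-C6 form, giving `N#CC1=CC(=O)[C@@H:2]2[CH:4]=[N:9][NH:7][C@@H:6]2C1=O`. Path 4 stays on that double bond with the ends swapped: C4-C6 and N7-C2 form, giving `N#CC1=CC(=O)[C@H:2]2[NH:7][N:9]=[CH:4][C@H:6]2C1=O`. Path 2 returns to the cyano-bearing double bond, also with the ends swapped: C4-C8 and N7-C5 form, giving `N#C[C@]12NN=C[C@H]1C(=O)C=CC2=O`. On all four paths the reacting atoms at the transition state form a ring of five atoms.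

For a chemist planning this addition, a few things are open. How far have the new bonds come when each path reaches its transition state? How high is each barrier? Does the cyano-bearing double bond stand apart from the other one? And do the two new bonds grow evenly?

By bond order is meant the Wiberg bond order in the IAO basis, by charge the IAO charge, at B3LYP-D3(BJ)/def2-SVP. Read that way, the two forming bonds have made 26% of their change in bond order on average at the transition state of path 1. For the two paths on C2-C6, the two forming bonds have made 24% of their change in bond order on average at the transition state of path 3, and the two forming bonds have made 24% of their change in bond order on average at the transition state of path 4. On the swapped cyano-bearing arrangement, the two forming bonds have made 23% of their change in bond order on average at the transition state of path 2. The transition state is early in all four paths.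

Now the heights, where energies are given in electronic energy at ωB97M-V/def2-TZVP//B3LYP-D3(BJ)/def2-SVP in the gas phase, unless something else is named, and a barrier is counted from the separated molecules. Path 1 has a -2.0 kcal/mol barrier in electronic energy above the separated molecules at ωB97M-V/def2-TZVP//B3LYP-D3(BJ)/def2-SVP in the gas phase on path 1. Path 3 has a -0.7 kcal/mol barrier in electronic energy above the separated molecules at ωB97M-V/def2-TZVP//B3LYP-D3(BJ)/def2-SVP in the gas phase on path 3. Path 4 shows a -0.7 kcal/mol barrier in electronic energy above the separated molecules at ωB97M-V/def2-TZVP//B3LYP-D3(BJ)/def2-SVP in the gas phase on path 4. Path 2 comes to a -1.5 kcal/mol barrier in electronic energy above the separated molecules at ωB97M-V/def2-TZVP//B3LYP-D3(BJ)/def2-SVP in the gas phase on path 2.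

Set the two paths on the cyano-bearing double bond side by side: the barrier in electronic energy above the separated molecules at ωB97M-V/def2-TZVP//B3LYP-D3(BJ)/def2-SVP in the gas phase of path 1 and that of path 2 lie 0.5 kcal/mol apart, which counts as about the same. Path 1 and path 2 lie too close to name a winner. Next, the two double bonds against each other: the barrier in electronic energy above the separated molecules at ωB97M-V/def2-TZVP//B3LYP-D3(BJ)/def2-SVP in the gas phase on path 3, -0.7 kcal/mol, is higher than that on path 1, -2.0 kcal/mol. Turning to path 4, from path 4 to path 1 the barrier in electronic energy above the separated molecules at ωB97M-V/def2-TZVP//B3LYP-D3(BJ)/def2-SVP in the gas phase goes down by 1.3 kcal/mol, from -0.7 kcal/mol to -2.0 kcal/mol. Path 4 also sits beside path 2, where the barrier in electronic energy above the separated molecules at ωB97M-V/def2-TZVP//B3LYP-D3(BJ)/def2-SVP in the gas phase on path 4, -0.7 kcal/mol, and that on path 2, -1.5 kcal/mol, are about the same. Across the four paths the calculation spans a range of 1.3 kcal/mol between the lowest and the highest value of the barrier in electronic energy above the separated molecules at ωB97M-V/def2-TZVP//B3LYP-D3(BJ)/def2-SVP in the gas phase in the series.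

What about the products? Path 1 ends with a reaction energy on path 1 of -60.6 kcal/mol in electronic energy between the separate, relaxed molecules of the two sides at ωB97M-V/def2-TZVP//B3LYP-D3(BJ)/def2-SVP in the gas phase. Path 3 ends with a reaction energy on path 3 of -63.4 kcal/mol in electronic energy between the separate, relaxed molecules of the two sides at ωB97M-V/def2-TZVP//B3LYP-D3(BJ)/def2-SVP in the gas phase. Path 4 ends with a reaction energy on path 4 of -63.3 kcal/mol in electronic energy between the separate, relaxed molecules of the two sides at ωB97M-V/def2-TZVP//B3LYP-D3(BJ)/def2-SVP in the gas phase. Path 2 ends with a reaction energy on path 2 of -61.6 kcal/mol in electronic energy between the separate, relaxed molecules of the two sides at ωB97M-V/def2-TZVP//B3LYP-D3(BJ)/def2-SVP in the gas phase.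

Where does charge sit on the two ring carbons under attack? Path 1 shows a charge of -0.11 e on C5 at the transition state of path 1 and a charge of -0.13 e on C8. Path 3 shows a charge of -0.18 e on C2 at the transition state of path 3 and a charge of -0.17 e on C6. Path 4 shows a charge of -0.19 e on C6 at the transition state of path 4 and a charge of -0.16 e on C2. Path 2 shows a charge of -0.15 e on C8 at the transition state of path 2 and a charge of -0.09 e on C5.

Do the two new bonds grow evenly? In rising order of the synchronicity at the transition state: path 2, 0.71; path 3, 0.89, and path 1, 0.91, and path 4, 0.91, about the same. On the bonds themselves, at the transition state of path 1, N7-C8 and C4-C5 are about equally far along.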